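How does the ring in `C=[C:4]1[O:6][C:9](=O)[C@:5]1(C)c1ccncc1>>C=[C:4]=[O:6].C[C:5](c1ccncc1)=[C:9]=O` come apart, and how far does its barrier depend on the kind of calculation?

Two bonds have to break, C5-C4 and C9-O6, while C5-C9 and O6-C4 each rise to a double bond. The step drawn here, read from left to right, is a [2+2] cycloreversion of a 4-alkylidene beta-lactone to two ketenes.

Let us start with the reactant, `C=[C:4]1[O:6][C:9](=O)[C@:5]1(C)c1ccncc1`. Its four-membered ring runs from C4 through O6, C9 and C5 and back to C4. C4 carries a methylene end by a double bond outside the ring, and single bonds join it to O6 and C5. O6 is the ring oxygen and links C4 to C9. C9 carries a carbonyl oxygen outside the ring, so C9 and O6 belong to a cyclic ester. C5 is the stereocentre of the ring: beyond C4 and C9, it bears a methyl group and a pyridine ring, attached through the ring carbon opposite the nitrogen.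

Now look at the ring as a square. The two bonds that break share no atom: they are opposite sides of the ring. C5-C9 and O6-C4 are the other two sides.

Two ketenes leave the ring. In `C=[C:4]=[O:6]`, C4 now bears O6 and the methylene end, each by a double bond. In `C[C:5](=[C:9]=O)c1ccncc1`, C5 now bears the methyl group, the pyridine ring and a double bond to C9, and it is no longer a stereocentre.

Both barriers are electronic energies in the gas phase, counted from the reactant at its lowest located minimum, on geometries from B3LYP-D3(BJ)/def2-SVP. 48.0 kcal/mol at B3LYP-D3(BJ)/def2-SVP, 49.7 kcal/mol at ωB97M-V/def2-TZVP: this step's barrier moves by +1.7 kcal/mol between the two. That move has a median of +2.0 kcal/mol in its class (55 steps computed alike) and runs from +0.8 kcal/mol to +3.6 kcal/mol in eight of ten: this step lies inside that span. The barrier at B3LYP-D3(BJ)/def2-SVP with the class's median added came within 1.6 kcal/mol of the barrier at ωB97M-V/def2-TZVP in eight of ten or more of these steps: allow for as much on a next step of the class. This step's own sum, 50.0 kcal/mol, misses its barrier at ωB97M-V/def2-TZVP by 0.3 kcal/mol: within the allowance; without the median added the miss is 1.7 kcal/mol; this step is itself among the 55 steps counted.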